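`CC(=O)[N-:4][N+:8](C)=[CH2:3].COC(=O)O[CH:6]=[CH2:2]`

On seeing the two structures, the forecaster thought of a single ring-closing event that should be somewhat uneven. The bonds that change were given: C3-C6 forms and N4-C2 forms, which closes a five-membered ring holding both nitrogen atoms.

How uneven would the closure be? The forecaster reasoned that the carbonate oxygen on C6 would push electron density toward C2 and would leave C6 the poorer end of the alkene. It reasoned that C3 would be the electrophilic end of the other molecule. N4 was thought to be a sluggish nucleophile, since the forecaster pictured its negative charge as spread into the acetyl carbonyl group. Neither pairing of ends should then gain a polar head start, the forecaster argued.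

What did that mean for the two distances? The forecaster expected the overlap between the two carbon atoms to develop readily along the terminal lobe at C3, and it expected the contact at the nitrogen to stay the longer of the two.

How high should the climb be, and where should the saddle point lie? The forecaster thought that the mismatch of polarity would add to the barrier, and that the entropy lost on bringing two molecules together would add to it as well. As to the place of the saddle point, the forecaster pictured a ring that would be neither just started nor almost closed, a central transition state.

Now the calculation, and the names come before anything else: partner A is `[CH2:3]=[N+:8](C)[N-:4]C(C)=O`, which bears C3, N4 and N8, and partner B is `[CH2:2]=[CH:6]OC(=O)OC`, which bears C2 and C6. On the course of the reaction, along the path the bonds change in one stage.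

Where do the carbon atoms stand at the saddle point? The optimised structure has C3-C6 measuring 2.21 Å at the transition state. The forecast of 2.20 Å for C3-C6 was 0.01 Å too short, which counts as a hit. At the far end the same contact has become a bond, with C3-C6 measuring 1.54 Å at the product end of the path.

What about the contact at nitrogen? The saddle point shows N4-C2 measuring 2.24 Å at the transition state. On this distance, the forecast of 2.45 Å for N4-C2 was 0.21 Å too long. The path ends with N4-C2 measuring 1.47 Å at the product end of the path.

How far has the bonding come at that geometry? A convention is needed here: the charges are IAO charges and the bond orders are of Wiberg's kind, in the IAO basis, at B3LYP-D3(BJ)/def2-SVP. By that count, C3-C6 has covered 35% of the way to its product bond order at the transition state, and N4-C2 has covered 30% of the way to its product bond order. The calculation adds that on average the two forming bonds stand at 32% of their change in bond order. Regarding the place of the saddle point along the way, the blind forecast that the transition state would be central does not hold: the transition state is early.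

What does it cost to bring the two molecules into the shape they have there? For the energies, what follows is free energy (low modes after Grimme, 1 atm) at ωB97M-V/def2-TZVP on geometries from B3LYP-D3(BJ)/def2-SVP in the gas phase wherever nothing else is named, with each barrier counted from the complex of the two partners. Splitting the electronic barrier into its parts, the electronic distortion energy of partner A at B3LYP-D3(BJ)/def2-SVP in the gas phase, 14.6 kcal/mol, is larger than that of partner B, 7.8 kcal/mol. Set against these costs is an electronic interaction energy of -16.4 kcal/mol between the two distorted partners at the transition state at B3LYP-D3(BJ)/def2-SVP in the gas phase. The flow of charge between the molecules can be stated as well: partner A has given up 0.03 e of charge at the transition state.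

What does the ring closure release? Between the two ends the calculation finds a reaction energy in free energy (low modes after Grimme, 1 atm) between the minima at the two ends of the path at ωB97M-V/def2-TZVP//B3LYP-D3(BJ)/def2-SVP in the gas phase that comes to -38.2 kcal/mol.

How high, finally, is the climb? Keeping the structures of the saddle point and of the minima on both sides as B3LYP-D3(BJ)/def2-SVP gave them, the barrier in free energy (low modes after Grimme, 1 atm) above the complex of the two partners in the gas phase is 12.0 kcal/mol at B3LYP-D3(BJ)/def2-SVP, 16.6 kcal/mol at M06-2X/def2-TZVP, 12.3 kcal/mol at PBE0-D3(BJ)/def2-TZVP, 15.5 kcal/mol at ωB97X-D/6-311+G(d,p) and 15.9 kcal/mol at ωB97M-V/def2-TZVP. The blind forecast of 23.0 kcal/mol for the barrier in free energy (low modes after Grimme, 1 atm) above the complex of the two partners at ωB97M-V/def2-TZVP//B3LYP-D3(BJ)/def2-SVP in the gas phase was 7.1 kcal/mol too high.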